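`CO[C:2]1=[CH:6][C:9](=O)[C@@H:8]1C(C)C`

C9-C8 breaks, and that is the one bond in this reaction that goes altogether. C9-C6 rises to a double bond, C2-C8 rises to a double bond, and C6-C2 drops to a single bond, all in the same step. The whole job is a reshuffle inside one molecule, `CO[C:2]1=[CH:6][C:9](=O)[C@@H:8]1C(C)C>>CO/[C:2]([CH:6]=[C:9]=O)=[CH:8]/C(C)C`. Nothing is added and nothing leaves.

The starting material is `COC1=CC(=O)[C@@H]1C(C)C`, a ketone whose ring has four carbon atoms. Labelled, it is `CO[C:2]1=[CH:6][C:9](=O)[C@@H:8]1C(C)C`. Walk round the ring: C2 is joined to C6 by the ring's double bond, C6 to the carbonyl carbon C9, C9 to C8, and C8 back to C2. C2 carries the methoxy group through its oxygen. C6 carries a single hydrogen. C9 carries the ketone oxygen. C8 is the saturated ring carbon, with one hydrogen and the isopropyl group, and it is the one stereocentre of the molecule. Both groups therefore sit on ring atoms that are bonded to each other.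

The product is `CO/C(C=C=O)=C/C(C)C`, labelled `CO/[C:2]([CH:6]=[C:9]=O)=[CH:8]/C(C)C`, an open chain. It is a ketene: C9 now stands between C6 and the oxygen, double-bonded to both. C6 keeps its hydrogen and links the ketene end to C2. C2 keeps the methoxy group and is doubly bonded to C8. C8 keeps its hydrogen and its isopropyl group, and it is a stereocentre no longer. As drawn, the methoxy group on C2 and the isopropyl group on C8 lie trans across that double bond.

As drawn, this reaction is an electrocyclic ring opening of a cyclobutenone to a vinylketene; a card of that class is counted over 42 such reactions that we have computed ourselves, each with a path that joins its two ends; all of them are computed here along the path that forms the new stereogenic double bond in the (E) form, and have an alkyl group as their varied group. The level is ωB97M-V/def2-TZVP//B3LYP-D3(BJ)/def2-SVP in the gas phase, the energies are electronic, and a barrier counts from the minimum at the reactant end of the path. From 25.0 kcal/mol to 33.3 kcal/mol run the middle eight tenths of the card's barriers; the median of all is 29.1 kcal/mol. Tried on its own members, each left out in turn, the median of the others misses the calculated barrier by 2.5 kcal/mol on the mean; 48% of these estimates lie within two kcal/mol. The card's estimate for this reaction, made without it, comes to 29.1 kcal/mol. The barrier from the calculation itself is 30.9 kcal/mol. Among the card's barriers this one lies inside the span that holds eight of ten. At 1.8 kcal/mol too low, the estimate's miss is smaller than the card's mean error of 2.5 kcal/mol. At the saddle point, C9-C8: between 2.09 Å and 2.19 Å in eight of ten of the card's reactions, 2.11 Å by the card's estimate, 2.19 Å in the calculation. Judged by how far the bond changes have come, the transition state is late.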